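What happens to the barrier for losing dinitrogen when the trifluoromethyl group on this cage is replaced by a nitro group?

Let us take it slowly and read the two drawings, `C[C@H]1[C@H:5]2[N:3]=[N:4][C@:1](C)([N:2]=[N:7]2)[C@@H]1C(F)(F)F` and `C[C@@H]1[C@H:5]2[N:7]=[N:2][C@:1](C)([N:4]=[N:3]2)[C@H]1[N+](=O)[O-]`. Each is a bicyclic cage whose bridgehead carbons, C1 and C5, are joined by two azo bridges and a two-carbon bridge. C1 carries a methyl group and C5 a hydrogen. On the two-carbon bridge, the carbon bonded to C5 bears a second methyl group, and the carbon bonded to C1 bears the group that is changed. That group stands next to C1, on neither of the two carbons that lose a bond. In the step, C1-N2 and N7-C5 break, and N2 and N7 leave as dinitrogen.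

From these structures alone, the forecaster expected both groups to pull electron density away from C1. That pull should disfavour the partial positive character expected at C1 as C1-N2 stretches. The forecaster judged the nitro group the stronger withdrawer, and it reasoned that its penalty should be a little larger. The forecaster pictured the trifluoromethyl group sitting against the methyl group on C1, and it reasoned that opening the cage should relieve that contact. The forecaster concluded that the trifluoromethyl member would have the lower barrier. The forecaster reasoned that one carbon between the group and the breaking bonds would limit the margin.

The level is ωB97M-V/def2-TZVP//B3LYP-D3(BJ)/def2-SVP in the gas phase and the energies are given in electronic energy, unless something else is named; a barrier is counted from the reactant at its lowest located minimum. As to the direction of the effect, the blind forecast that the trifluoromethyl member would have the lower barrier does not hold: the barrier in electronic energy above the reactant at its lowest located minimum at ωB97M-V/def2-TZVP//B3LYP-D3(BJ)/def2-SVP in the gas phase for the nitro member, 11.9 kcal/mol, is lower than that for the trifluoromethyl member, 13.0 kcal/mol. The blind forecast of 1.5 kcal/mol for the gap by which the trifluoromethyl member would lie below the other, both barriers taken in electronic energy above the reactant at its lowest located minimum at ωB97M-V/def2-TZVP//B3LYP-D3(BJ)/def2-SVP in the gas phase, came out 2.6 kcal/mol too large. In the calculation, the barrier in electronic energy above the reactant at its lowest located minimum at ωB97M-V/def2-TZVP//B3LYP-D3(BJ)/def2-SVP in the gas phase of the trifluoromethyl member lies 1.1 kcal/mol above that of the nitro member.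

Now look at each transition state, beginning at the carbon that carries the changed group. That carbon is bonded to C1. The next bond to ask about is C1-N2, and across the cage lies N7-C5. In the optimised structure, C1-N2 at the transition state of the trifluoromethyl member, 1.85 Å, is longer than N7-C5, 1.78 Å. Turning to the nitro member, C1-N2 at the transition state of the nitro member, 1.84 Å, is longer than N7-C5, 1.77 Å.

Distances alone leave open how far each bond has come, and here the bond orders are of Wiberg's kind, in the IAO basis, at B3LYP-D3(BJ)/def2-SVP. C1-N2 and N7-C5 are about equally far along at the transition state of the trifluoromethyl member. Setting the two structures side by side, the two members are about the same in the C1-N2 distance, the N7-C5 distance, the mean share of their change in bond order that the two breaking bonds have made and the synchronicity, all at the transition state. As for the place on the path, the transition state is central in both members.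

At the end of the step, with dinitrogen gone, the reaction energy in electronic energy between the separate, relaxed molecules of the two sides at ωB97M-V/def2-TZVP//B3LYP-D3(BJ)/def2-SVP in the gas phase for the trifluoromethyl member, -35.8 kcal/mol, is higher than that for the nitro member, -37.8 kcal/mol. Finally, the barrier in electronic energy above the reactant at its lowest located minimum at B3LYP-D3(BJ)/def2-SVP in the gas phase for the trifluoromethyl member, 9.8 kcal/mol, is higher than that for the nitro member, 8.7 kcal/mol.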